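`O=CC1CC[C:1](=[O+:2][O-:4])[CH2:7]C1`

Student: How does H7 get from C7 over to O4 in this molecule, and how high is the way there?

Tutor: Start with the bonds that have to be made and broken: H7-O4 has to form and H7-C7 has to break, in the reaction as drawn, `O=CC1CC[C:1](=[O+:2][O-:4])[CH2:7]C1>>O=C[C@@H]1CC[C:1]([O:2][OH:4])=[CH:7]C1`. As drawn, from left to right, this step is a 1,4-shift of a hydrogen from the syn alkyl group of a carbonyl oxide to its end oxygen.

Let us read the two sides slowly, atom by atom. The molecule is a six-membered carbon ring with an aldehyde group on it, and that group is drawn alike on both sides. On the left, the ring atom C1 is double-bonded to O2. O2 carries the positive charge and is joined to O4, which carries the negative charge and has no other partner. C7 is the ring carbon next to C1, and it carries two hydrogens, of which H7 is the one that moves. Walk along the chain from C7 to O4 and you pass C1 and O2 on the way.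

On the right, the formal charges are gone. O4 carries the former H7, O2 is joined to C1 and to O4 by single bonds, and C7 keeps one hydrogen. So in the drawing C7-C1 rises to a double bond and C1-O2 drops to a single bond.

Two conventions apply to everything from here on. Unless something else is named, barriers are counted from the minimum at the reactant end of the path and given in electronic energy, in the gas phase, at B3LYP-D3(BJ)/def2-SVP. Bond orders are Wiberg bond orders in the IAO basis.

Now we can walk along the path. Where does the transition state lie? The transition state is reached at 41% of the stretch of the path in which the bonds change. Look there at H7 and its two partners, C7 and O4: once 41% of the stretch of the path in which the bonds change lies behind, the electronic energy at B3LYP-D3(BJ)/def2-SVP in the gas phase has come to 14.7 kcal/mol above the minimum at the reactant end of the path; H7-O4 measures 1.40 Å (bond order 0.35), H7-C7 measures 1.33 Å (0.52).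

How high is the climb to that point? The calculation gives a barrier that comes to 14.7 kcal/mol in electronic energy above the minimum at the reactant end of the path at B3LYP-D3(BJ)/def2-SVP in the gas phase. Beside it stands a barrier that comes to 14.4 kcal/mol in electronic energy above the minimum at the reactant end of the path at ωB97M-V/def2-TZVP//B3LYP-D3(BJ)/def2-SVP in the gas phase.

How far have the changing bonds come at the transition state? The two forming and breaking bonds have made 41% of their change in bond order at the transition state, on average: by that measure (under 40% early, over 60% late) it is central; where it lies on the way, in per cent of the stretch, is another measure. Along the path the bonds change in one stage.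

Then look once more at H7-O4 and H7-C7, on the far side of the transition state: once 96% of the stretch of the path in which the bonds change lies behind, the electronic energy at B3LYP-D3(BJ)/def2-SVP in the gas phase has come to 11.1 kcal/mol below the minimum at the reactant end of the path; H7-O4 measures 0.98 Å (bond order 0.80), H7-C7 measures 2.01 Å (0.05).

The point at 96% of that stretch is not the path's end: its energy stands 8.0 kcal/mol above the minimum at the product end of the path. The step as a whole comes to a reaction energy of -19.1 kcal/mol in electronic energy between the minima at the two ends of the path at B3LYP-D3(BJ)/def2-SVP in the gas phase.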